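The forecaster judged the pairing in `[CH:7]#[N+:5][NH-:3].C/[CH:6]=[CH:1]\C=O>>C[C@@H:6]1[NH:3][N:5]=[CH:7][C@@H:1]1C=O` to be electronically favourable. As drawn, from left to right, this step is a 1,3-dipolar cycloaddition of a nitrile imine to an alkene. Here partner A is `[CH:7]#[N+:5][NH-:3]`, which bears N3, N5 and C7, and partner B is `C/[CH:6]=[CH:1]\C=O`, which bears C1 and C6. Partner A carries its ends at C7 and N3, with N5 between them. Partner B carries the aldehyde group on C1 and the methyl group on C6. Two bonds form, C7-C1 and N3-C6, and they close a five-membered ring of C1, C6, N3, N5 and C7. The carbonyl group stays outside that ring.

What barrier should this pair face? The forecaster reasoned that partner B was electron-poor and that partner A was a small, highly reactive dipole. It expected that match to hold the barrier down. The forecaster assumed that the cis methyl group would keep the barrier from falling further.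

Which of the two new bonds should be the shorter at the transition state? The forecaster reasoned that the carbon end of the dipole would interact more strongly, so that C7-C1 would form more readily. It expected C7-C1 to be the shorter of the pair and N3-C6 the longer.

Where on the path should the transition state lie? The forecaster concluded that a strongly exothermic ring formation and the barrier it expected would place it early. Both new bonds should still be long there.

What does the optimised saddle point look like? It carries a single imaginary frequency of 371i cm-1, and the path studied is the s-trans one, with the oxygen of the carbonyl group on the side of its bond to C1 away from C1-C6. The calculation places C7-C1 at 2.36 Å at the transition state. The forecast of 2.22 Å for C7-C1 proved 0.14 Å too short, which counts as a hit. The nitrogen end stands with N3-C6 at 2.31 Å. The forecast of 2.40 Å for N3-C6 proved 0.09 Å too long, which counts as a hit. For scale, the finished ring has C7-C1 at 1.52 Å at the product end of the path and N3-C6 at 1.48 Å. C7-C1 makes up 58% of the stretching of the two forming bonds in the imaginary mode, and N3-C6 makes up 42% of the stretching of the two forming bonds in the imaginary mode.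

How far have the bonds come at that point? Charges are IAO charges and bond orders are Wiberg bond orders in the IAO basis, at B3LYP-D3(BJ)/def2-SVP. The two new bonds show C7-C1 with a bond order of 0.22 at the transition state and N3-C6 with a bond order of 0.26. The bonds inside the partners show C7-N5 with a bond order of 2.16, C1-C6 with a bond order of 1.57 and N5-N3 with a bond order of 1.45. C7-C1 stands at 22% of its change in bond order, and N3-C6 stands at 27% of its change in bond order. On average the two forming bonds stand at 25% of their change in bond order. On timing, along the path the bonds change in one stage, and along the path N3-C6 and C7-C1 change together. Set side by side, at the transition state, N3-C6 and C7-C1 are about equally far along, with a synchronicity of 0.90 at the transition state. As for the position on the path, the blind forecast that the transition state would be early holds: the transition state is early.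

Which way has charge moved between the partners by then? Partner A has given up 0.08 e of charge at the transition state, and partner B has taken up 0.08 e of charge at the transition state. On the orbital side, the gap from the HOMO of partner A to the LUMO of partner B at B3LYP-D3(BJ)/def2-SVP, 4.8 eV, is smaller than the gap from the HOMO of partner B to the LUMO of partner A at B3LYP-D3(BJ)/def2-SVP, 6.2 eV.

What does the step cost in energy? Unless something else is named, barriers are counted from the complex of the two partners and given in enthalpy, in the gas phase, at ωB97M-V/def2-TZVP//B3LYP-D3(BJ)/def2-SVP. Splitting the climb into distortion and interaction gives one view of it: the 11.8 kcal/mol of electronic energy to distort partner A, the 4.8 kcal/mol of electronic energy to distort partner B and the electronic interaction energy of -13.7 kcal/mol between them add up to the barrier of 2.9 kcal/mol in electronic energy above the separated molecules at B3LYP-D3(BJ)/def2-SVP in the gas phase. The ring closure as a whole carries a reaction energy of -55.7 kcal/mol between the minima at the two ends of the path, in enthalpy at ωB97M-V/def2-TZVP//B3LYP-D3(BJ)/def2-SVP in the gas phase. The barrier itself comes to a 9.9 kcal/mol barrier above the complex of the two partners, in enthalpy at ωB97M-V/def2-TZVP//B3LYP-D3(BJ)/def2-SVP in the gas phase. The blind forecast of 12.0 kcal/mol for the barrier in enthalpy above the complex of the two partners at ωB97M-V/def2-TZVP//B3LYP-D3(BJ)/def2-SVP in the gas phase proved 2.1 kcal/mol too high.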